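`COC(=O)[C:5]1=[CH:8][CH:9]=[CH:7]C1.FC[CH:6]=[O:3]`

Notes on this step, structures first. The ester group sits directly on C5, a carbon of the five-membered ring, and C5 is double-bonded to C8. C9 and C7 share the second ring double bond, and C7 is a plain ring CH with no substituent. On the other molecule, the aldehyde carbon C6 carries the fluoromethyl group and is double-bonded to O3.

The step as drawn: `COC(=O)[C:5]1=[CH:8][CH:9]=[CH:7]C1.FC[CH:6]=[O:3]>>COC(=O)[C@@:5]12C[C@@H:7]([CH:9]=[CH:8]1)[O:3][C@H:6]2CF`. The step drawn here, read from left to right, is a hetero-Diels-Alder reaction of a diene with a heterodienophile. Two bonds form, C5-C6 and C7-O3. C8-C9 rises to a double bond, while C5-C8, C9-C7 and C6-O3 each drop to a single bond. At the saddle point the reacting atoms form a ring of six atoms, with an endo shape, and the ester carbonyl group is s-trans to the C5-C8 double bond.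

The forecaster reasoned that the strong, polar carbon-oxygen pi bond made the carbonyl a poorer partner than an alkene. It thought the fluoromethyl group would help by making the aldehyde more electrophilic. The forecaster argued that the ester group would withdraw electron density from C5 and force a quaternary center there. Conjugation of the ester with the diene was expected to be lost. The forecaster concluded that the barrier would stand above that of an all-carbon cycloaddition. The reaction was expected to run downhill, since two pi bonds would become two sigma bonds. It reasoned that the oxabicyclic ring and the lost conjugation would keep the gain short of a carbon-carbon cycloaddition.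

Now for the computed height. Here the level is ωB97M-V/def2-TZVP//B3LYP-D3(BJ)/def2-SVP in the gas phase, energies are told in electronic energy and a barrier is measured from the separated molecules, save where something else is named. The calculation finds a barrier that comes to 17.2 kcal/mol above the separated molecules, in electronic energy at ωB97M-V/def2-TZVP//B3LYP-D3(BJ)/def2-SVP in the gas phase. The blind forecast of 24.0 kcal/mol for the barrier in electronic energy above the separated molecules at ωB97M-V/def2-TZVP//B3LYP-D3(BJ)/def2-SVP in the gas phase came out 6.8 kcal/mol too high.

One saddle point, several honest numbers. Next on the ladder stands a barrier that comes to 19.8 kcal/mol above the separated molecules, in electronic energy with zero-point energy at ωB97M-V/def2-TZVP//B3LYP-D3(BJ)/def2-SVP in the gas phase. The enthalpy of activation is the difference in enthalpy between the saddle point and the starting molecules, so thermal energy and the pressure-volume term join the zero-point energy. Then comes a barrier that comes to 18.7 kcal/mol above the separated molecules, in enthalpy at ωB97M-V/def2-TZVP//B3LYP-D3(BJ)/def2-SVP in the gas phase. The next rung is a barrier that comes to 33.6 kcal/mol above the separated molecules, in free energy (harmonic, 1 atm) at ωB97M-V/def2-TZVP//B3LYP-D3(BJ)/def2-SVP in the gas phase. Changing the treatment of the low modes gives a barrier that comes to 33.9 kcal/mol above the separated molecules, in free energy (low modes after Grimme, 1 atm) at ωB97M-V/def2-TZVP//B3LYP-D3(BJ)/def2-SVP in the gas phase. Changing the standard state gives a barrier that comes to 31.7 kcal/mol above the separated molecules, in free energy (harmonic, 1 M) at ωB97M-V/def2-TZVP//B3LYP-D3(BJ)/def2-SVP in the gas phase. Both changes at once give a barrier that comes to 32.0 kcal/mol above the separated molecules, in free energy (low modes after Grimme, 1 M) at ωB97M-V/def2-TZVP//B3LYP-D3(BJ)/def2-SVP in the gas phase.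

Now the same geometries under other methods. The barrier in electronic energy above the separated molecules in the gas phase, always with the saddle point and the minima on both sides as optimised at B3LYP-D3(BJ)/def2-SVP, comes to 13.1 kcal/mol at B3LYP-D3(BJ)/def2-SVP, 12.8 kcal/mol at B3LYP-D3(BJ)/6-31G(d), 10.2 kcal/mol at PBE0-D3(BJ)/def2-SVP and 17.2 kcal/mol at ωB97M-V/def2-TZVP. Two of those values deserve a direct comparison. With B3LYP-D3(BJ)/def2-SVP as the reference, B3LYP-D3(BJ)/6-31G(d)//B3LYP-D3(BJ)/def2-SVP moves the barrier, counted from the separated molecules, by no more than 0.3 kcal/mol, in electronic energy in the gas phase: the two values count as about the same. With B3LYP-D3(BJ)/def2-SVP as the reference, PBE0-D3(BJ)/def2-SVP//B3LYP-D3(BJ)/def2-SVP gives a barrier, counted from the separated molecules, that is 2.9 kcal/mol lower, in electronic energy in the gas phase.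

Solvent comes in four versions. For the first solvent, the barrier, counted from the separated molecules, rises by 1.5 kcal/mol on the way from the gas phase into a conductor-like polarizable continuum model of acetonitrile, at B3LYP-D3(BJ)/def2-SVP, in electronic energy. With its other model, the barrier, counted from the separated molecules, rises by 1.9 kcal/mol on the way from the gas phase into the SMD (solvation model based on density) continuum model of acetonitrile, at B3LYP-D3(BJ)/def2-SVP, in electronic energy. In the second solvent, the barrier, counted from the separated molecules, moves by 0.9 kcal/mol on the way from the gas phase into a conductor-like polarizable continuum model of toluene, at B3LYP-D3(BJ)/def2-SVP, in electronic energy: the two values count as about the same. With its other model, the barrier, counted from the separated molecules, rises by 1.7 kcal/mol on the way from the gas phase into the SMD (solvation model based on density) continuum model of toluene, at B3LYP-D3(BJ)/def2-SVP, in electronic energy.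

Where the step leads. The step shows a reaction energy that comes to -5.4 kcal/mol between the minima at the two ends of the path, in electronic energy at ωB97M-V/def2-TZVP//B3LYP-D3(BJ)/def2-SVP in the gas phase. The path also shows a reaction energy that comes to 0.6 kcal/mol between the minima at the two ends of the path, in electronic energy at B3LYP-D3(BJ)/def2-SVP in the gas phase. The step ends with a reaction energy that comes to -11.7 kcal/mol between the separate, relaxed molecules of the two sides, in electronic energy at ωB97M-V/def2-TZVP//B3LYP-D3(BJ)/def2-SVP in the gas phase. The blind forecast of -13.0 kcal/mol for the reaction energy in electronic energy between the separate, relaxed molecules of the two sides at ωB97M-V/def2-TZVP//B3LYP-D3(BJ)/def2-SVP in the gas phase came out 1.3 kcal/mol too low, which counts as a hit.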